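`COc1cc([CH:3]=[O:2])c(OCc2cccc3ncccc23)cn1.[IrH+:6]<-1<-2<-3<-45(<-[NH2:5]CC[N:4]5S(c5ccc(C)cc5)(=O)=O)<-[cH]5[cH]1[cH]2[cH-]3[cH]45`

The organic partner is a pyridine aldehyde: carbon C3 sits on the pyridine ring and holds O2 as its carbonyl oxygen, a methoxy group stands on the ring carbon beside the ring nitrogen, and the ring carbon next to the aldehyde carries an oxygen with a methylene link to a quinoline. No drawn bond ties it to the iridium complex written beside it, which carries the hydrogens it takes up, H6 on Ir6 and H5 on N5: `COc1cc([CH:3]=[O:2])c(OCc2cccc3ncccc23)cn1.[IrH+:6]<-1<-2<-3<-45(<-[NH2:5]CC[N:4]5S(c5ccc(C)cc5)(=O)=O)<-[cH]5[cH]1[cH]2[cH-]3[cH]45>>COc1cc([CH2:3][OH:2])c(OCc2cccc3ncccc23)cn1.[Ir+:6]<-1<-2<-3<-45(<-[cH-]6[cH]4[cH]1[cH]3[cH]26)[NH:5]CC[N:4]5S(=O)(c1ccc(C)cc1)=O`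

The step is the reduction of a carbonyl group by an iridium hydride and the amine bound beside it. Turn now to the metal, where N4 and N5 are joined by an ethane bridge and both sit on Ir6, closing a chelate ring. At the start Ir6 holds cyclopentadienyl and a tosylated ethylenediamine. OrbMol v2 (a neural network potential) gave energies and coordinates. As the drawing has it, C3-H6 and O2-H5 form while Ir6-H6 and N5-H5 break. What charge does the complex carry? The charges drawn on the metal and on its ring cancel, and the complex is neutral.

The drawing leaves further questions open. Do the partners stay together along the path? The two molecules form one complex at the start and at the end. In which arrangement do they meet? In the arrangement computed, the aromatic ring on C3 points away from the ring ligand of Ir6. How far have the moving hydrogens travelled at the top? At the saddle point the hydride lies nearer to carbon than to the metal but still bridges both, and the proton is on the move.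

Now for the shape along the path, starting with the bonds that break. Ir6-H6 is 1.59 Å at the outset and 1.92 Å at the top; at the outset N5-H5 is 1.02 Å, at the top 1.19 Å. The carbonyl unit comes next. O2-C3 runs from 1.21 Å through 1.33 Å at the top to 1.42 Å. C3-H6 goes from 1.22 Å at the top to 1.09 Å at the finish, and O2-H5 is 0.97 Å at the finish. No length is given for O2-H5 at the saddle, where the method is less certain. The nitrogens of the chelate ring complete the picture. At the top Ir6-N5 stands at 2.08 Å; it is 2.13 Å at the outset and 1.92 Å at the finish. Ir6-N4 passes from 2.09 Å at the outset to 2.05 Å at the top and to 2.02 Å at the finish. The angles at the moving hydrogens describe the top itself: the angle Ir6-H6-C3 measures 139° at the top, and the angle N5-H5-O2 measures 163° at the top.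

The energies remain. OrbMol v2 approximates ωB97M-V/def2-TZVPD, and a small network trained at that level on similar steps corrected the electronic energies. Zero-point energy is left out of the electronic energies, while a hydrogen moves in this step. The zero is the starting minimum, in gas-phase electronic energy. The step needs a climb of 22.6 kcal/mol to the saddle point. The barrier starts from a single conformer and arrangement of the partners, and a lower one is not ruled out. The second minimum sits 2.7 kcal/mol above the first. The profile also carries a return barrier of 19.9 kcal/mol. The other steps of the cycle were left out.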